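Look first at what sits on the reacting atoms. In `O=C1CC[CH:7]=[C:3]1Br` the ring alkene runs from C3 to C7. C3 carries the bromine and is joined to the carbonyl carbon, while C7 carries a hydrogen and is joined to a ring methylene. The partner `[CH:2]#[N+:9][O-:8]` is a chain of three atoms, C2, N9 and O8, with a formal positive charge on N9 and a negative one on O8. What has to happen? C2-C3 forms and O8-C7 forms, giving `O=C1CC[C@H:7]2[O:8][N:9]=[CH:2][C@@:3]12Br`.

How high would you put the climb from the drawings alone? The forecaster reasoned that the carbonyl group next to the alkene and the small, reactive dipole should keep the barrier down. It thought the bromine would help the alkene a little electronically, but expected it to get in the way at C3 and push the barrier up somewhat. For the energy of reaction, the forecaster argued that trading two pi bonds for two sigma bonds should release a great deal. It expected that the loss of the enone conjugation and the fused product with its quaternary carbon would trim that release.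

Now a convention, stated once: the level is ωB97M-V/def2-TZVP//B3LYP-D3(BJ)/def2-SVP in the gas phase and the energies are given in electronic energy, unless something else is named; a barrier is counted from the separated molecules. The saddle point then stands at a barrier of 14.2 kcal/mol in electronic energy above the separated molecules at ωB97M-V/def2-TZVP//B3LYP-D3(BJ)/def2-SVP in the gas phase. On the climb, the blind forecast of 12.0 kcal/mol for the barrier in electronic energy above the separated molecules at ωB97M-V/def2-TZVP//B3LYP-D3(BJ)/def2-SVP in the gas phase came out 2.2 kcal/mol too low. The products lie at a -44.0 kcal/mol reaction energy in electronic energy between the separate, relaxed molecules of the two sides at ωB97M-V/def2-TZVP//B3LYP-D3(BJ)/def2-SVP in the gas phase. The blind forecast of -42.0 kcal/mol for the reaction energy in electronic energy between the separate, relaxed molecules of the two sides at ωB97M-V/def2-TZVP//B3LYP-D3(BJ)/def2-SVP in the gas phase came out 2.0 kcal/mol too high, which counts as a hit.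

Is that the only number you can quote for this saddle point? Walk with me through the kinds of energy in turn. With vibrations at their zero point, going from electronic energy to electronic energy with zero-point energy at B3LYP-D3(BJ)/def2-SVP in the gas phase raises the barrier, counted from the separated molecules, by 1.3 kcal/mol. Next, going from electronic energy to enthalpy at B3LYP-D3(BJ)/def2-SVP in the gas phase moves the barrier, counted from the separated molecules, by 0.3 kcal/mol, which counts as about the same. The free energy comes out as a barrier of 27.0 kcal/mol in free energy (harmonic, 1 atm) above the separated molecules at ωB97M-V/def2-TZVP//B3LYP-D3(BJ)/def2-SVP in the gas phase. Treating the low modes differently gives a barrier of 27.1 kcal/mol in free energy (low modes after Grimme, 1 atm) above the separated molecules at ωB97M-V/def2-TZVP//B3LYP-D3(BJ)/def2-SVP in the gas phase. The standard state is simply the agreed concentration or pressure at which every species is counted when a free energy is quoted. Changing it, you get a barrier of 25.1 kcal/mol in free energy (harmonic, 1 M) above the separated molecules at ωB97M-V/def2-TZVP//B3LYP-D3(BJ)/def2-SVP in the gas phase.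

And from where do you count? Start at the complex, and the calculation finds a barrier of 20.5 kcal/mol in electronic energy above the complex of the two partners at ωB97M-V/def2-TZVP//B3LYP-D3(BJ)/def2-SVP in the gas phase.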